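Note to self on this one, groups read straight off the drawing. In `Cl[C:4]#[N+:9][O-:2]` a chlorine sits on C4, a triple bond joins C4 to N9, and a single bond joins N9 to O2. N9 carries the formal plus charge, O2 the formal minus charge, and the molecule as a whole is neutral. In `C/[N:7]=[CH:3]/CC(F)(F)F` a methyl group sits on N7, a double bond joins N7 to C3, and C3 bears one hydrogen and a methylene that carries a trifluoromethyl group. The whole reaction as drawn: `Cl[C:4]#[N+:9][O-:2].C/[N:7]=[CH:3]/CC(F)(F)F>>C[N:7]1[C:4](Cl)=[N:9][O:2][C@@H:3]1CC(F)(F)F`.

As drawn, from left to right, this step is a 1,3-dipolar cycloaddition of a nitrile oxide to an imine.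

The three-atom unit is C4, N9 and O2, with C4 and O2 as its ends. The two-atom unit is N7 and C3. Going by the labels, C4 pairs with N7 and O2 pairs with C3, and these are the two bonds that form: C4-N7 and O2-C3. Two drawn bonds change order. C4-N9 is drawn triple in the nitrile oxide and double in the product, and N7-C3 drops to a single bond. O2-N9 is drawn single on both sides. The bonds to the chlorine, the methyl group, the hydrogen on C3 and the methylene are the same on both sides of the arrow.

What is new in `C[N:7]1[C:4](Cl)=[N:9][O:2][C@@H:3]1CC(F)(F)F` is a ring closed through N7, C4, N9, O2 and C3, with no formal charge anywhere. C4 now bears the chlorine, the double bond to N9 and a single bond to N7. N7 bears the methyl group and single bonds to C4 and C3. O2 links N9 to C3. C3 is a stereocentre, drawn as one enantiomer, with O2, N7, its hydrogen and the methylene around it.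

Counted from the separated molecules; in this class two molecules meet at the saddle point; all at B3LYP-D3(BJ)/def2-SVP, geometries and harmonic frequencies too, as ideal gases at 298.15 K and 1 atm each. A Gibbs free energy of activation adds to the electronic barrier the changes in zero-point energy, thermal enthalpy and, times minus the temperature, entropy. 2.9 kcal/mol in electronic energy, 16.3 kcal/mol in free energy: a correction of +13.4 kcal/mol. The entropy term alone comes to +13.4 kcal/mol: at the saddle point two molecules move as one unit, and free motion has turned into vibration. In the 57 reactions counted for this class the median correction is +13.4 kcal/mol, four in five from +11.7 kcal/mol to +14.5 kcal/mol; here it lies inside that range. Among these reactions a correction of +13.4 kcal/mol brought the electronic barrier to the one in free energy, within a margin of 1.7 kcal/mol, in at least four cases in five. For this reaction the sum is 16.3 kcal/mol, the computed barrier 16.3 kcal/mol: a gap of 0.0 kcal/mol, inside the margin.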